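Look with me at the ring of atoms in which the bonds change, and read it straight from the reaction: `C[N-:9][N+:3]#[C:8]C(F)(F)F.CN(C)C(=O)[C:7](C)=[CH2:2]>>CN(C)C(=O)[C@@:7]1(C)[C:8](C(F)(F)F)=[N:3][N:9](C)[CH2:2]1`. At the saddle point the reacting atoms form a ring of five atoms: C8, N3 and N9 from `C[N-][N+]#CC(F)(F)F`, C7 and C2 from `C=C(C)C(=O)N(C)C`.

As drawn, from left to right, this step is a 1,3-dipolar cycloaddition of a nitrile imine to an alkene.

What must happen to those atoms? Read the two sides. In the molecule on the left, N9 carries a negative formal charge and a methyl group, N3 carries a positive formal charge, and C8 carries the trifluoromethyl group. In the alkene, C2 is a methylene end, and C7 carries a methyl group and the dimethylamide group. Two bonds form, C8-C7 and N9-C2. C7-C2 drops to a single bond. C8-N3 is drawn triple on the left and double on the right. And the product? Its drawn ring has five members, both formal charges are gone, and C7 now has four carbon neighbours. The saddle point is s-cis: the non-reacting carbonyl group on C7 has its oxygen on the same side of its bond to C7 as the double bond C7-C2.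

Where do the structures come from? The saddle point and the minima on both sides were optimised at B3LYP-D3(BJ)/def2-SVP, and every other level you meet today is a single point on those geometries. Two questions stand open. How high is the barrier at the geometry's own level? And how far does the number differ from one level to another?

Here is the convention for what comes: the level is B3LYP-D3(BJ)/def2-SVP in the gas phase, the energies are given in electronic energy and a barrier is counted from the separated molecules, unless something else is named. The calculation gives a barrier of 2.1 kcal/mol above the separated molecules, in electronic energy at B3LYP-D3(BJ)/def2-SVP in the gas phase. For the step from end to end, it arrives at a -68.8 kcal/mol reaction energy between the separate, relaxed molecules of the two sides, in electronic energy at B3LYP-D3(BJ)/def2-SVP in the gas phase.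

Now change the level. Which name do you take next? Take the one that shares its basis set with the geometry's level.

The step now carries a barrier of 12.2 kcal/mol above the separated molecules, in electronic energy at B3LYP/def2-SVP//B3LYP-D3(BJ)/def2-SVP in the gas phase. Beside it stands a -58.1 kcal/mol reaction energy between the separate, relaxed molecules of the two sides, in electronic energy at B3LYP/def2-SVP//B3LYP-D3(BJ)/def2-SVP in the gas phase. Set against B3LYP-D3(BJ)/def2-SVP, B3LYP/def2-SVP//B3LYP-D3(BJ)/def2-SVP raises the barrier, counted from the separated molecules, by 10.1 kcal/mol; both barriers are in electronic energy in the gas phase.

Next, swap the basis set and keep the rest of that name. Computed this way, the step has a barrier of 11.6 kcal/mol above the separated molecules, in electronic energy at B3LYP/6-31G(d)//B3LYP-D3(BJ)/def2-SVP in the gas phase. With it comes a -57.4 kcal/mol reaction energy between the separate, relaxed molecules of the two sides, in electronic energy at B3LYP/6-31G(d)//B3LYP-D3(BJ)/def2-SVP in the gas phase. Set against B3LYP-D3(BJ)/def2-SVP, B3LYP/6-31G(d)//B3LYP-D3(BJ)/def2-SVP raises the barrier, counted from the separated molecules, by 9.5 kcal/mol; both barriers are in electronic energy in the gas phase.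

What happens with a different name on that same basis set? The answer is a barrier of 3.8 kcal/mol above the separated molecules, in electronic energy at M06-2X/6-31G(d)//B3LYP-D3(BJ)/def2-SVP in the gas phase. The two sides of the step are then separated by a -76.4 kcal/mol reaction energy between the separate, relaxed molecules of the two sides, in electronic energy at M06-2X/6-31G(d)//B3LYP-D3(BJ)/def2-SVP in the gas phase. Set against B3LYP-D3(BJ)/def2-SVP, M06-2X/6-31G(d)//B3LYP-D3(BJ)/def2-SVP raises the barrier, counted from the separated molecules, by 1.7 kcal/mol; both barriers are in electronic energy in the gas phase.

One name remains, with a basis set of its own. Here you find a barrier of 7.2 kcal/mol above the separated molecules, in electronic energy at ωB97X-D/6-311+G(d,p)//B3LYP-D3(BJ)/def2-SVP in the gas phase. The step as a whole comes with a -71.3 kcal/mol reaction energy between the separate, relaxed molecules of the two sides, in electronic energy at ωB97X-D/6-311+G(d,p)//B3LYP-D3(BJ)/def2-SVP in the gas phase. Set against B3LYP-D3(BJ)/def2-SVP, ωB97X-D/6-311+G(d,p)//B3LYP-D3(BJ)/def2-SVP raises the barrier, counted from the separated molecules, by 5.1 kcal/mol; both barriers are in electronic energy in the gas phase.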